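`N#C[C:4]#[N+:6][O-:8].CC(=O)/[CH:1]=[CH:5]/N(C)C`

The ring of atoms in which the bonds change has five members at the saddle point, C1, C4, N6, O8 and C5, and they can be traced through this reaction: `N#C[C:4]#[N+:6][O-:8].CC(=O)/[CH:1]=[CH:5]/N(C)C>>CC(=O)[C@H:1]1[C:4](C#N)=[N:6][O:8][C@@H:5]1N(C)C`. Two partners stand on the left. The first, `N#C[C:4]#[N+:6][O-:8]`, is a nitrile oxide: C4 carries a cyano group and is joined by a triple bond to N6, N6 bears a formal positive charge, and O8, singly bound to N6, bears a formal negative charge. The second, `CC(=O)/[CH:1]=[CH:5]/N(C)C`, has a carbon-carbon double bond between C1 and C5: C1 carries an acetyl group and one hydrogen, and C5 carries a dimethylamino group and one hydrogen.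

The atoms C4 and O8 are the two ends of the chain in the first partner, and C1 and C5 are the two ends of the double bond in the second. The drawing links them in one definite way: C4-C1 forms and O8-C5 forms. The carbon bearing the acetyl group thus ends up on the former nitrile oxide carbon, and the carbon bearing the dimethylamino group on its oxygen. C1-C5 drops to a single bond. C4-N6, a triple bond on the left, stands as a double bond on the right. The link between N6 and O8 is drawn as a single bond on both sides, so the drawing alone says nothing of what happens to it.

The product, `CC(=O)[C@H:1]1[C:4](C#N)=[N:6][O:8][C@@H:5]1N(C)C`, is a neutral five-membered ring with the oxygen and the nitrogen side by side, and it holds every atom of both partners. In it C4 keeps the cyano group, C1 the acetyl group and C5 the dimethylamino group, while C1 and C5 are stereocentres, each drawn with a defined configuration. The drawings establish which bonds change; they leave open the height of the barrier.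

Energies are electronic, at B3LYP-D3(BJ)/def2-SVP; the barrier is counted from the complex of the two partners; each number in a solvent rests on single points at the gas-phase geometries and is set against the gas phase; 0.5 kcal/mol or less counts as about the same. The step has a barrier of 12.1 kcal/mol in the gas phase. The conductor-like model lowers the barrier by 2.4 kcal/mol in acetonitrile and lowers it by 1.3 kcal/mol in toluene. SMD lowers the barrier by 2.4 kcal/mol in acetonitrile and lowers it by 0.6 kcal/mol in toluene. The two continuum models part most for toluene: SMD gives a barrier 0.7 kcal/mol higher than the conductor-like model. By charge is meant the IAO charge. The labelled atoms are C4, N6 and O8 of the nitrile oxide and C1 and C5 of the double bond, and the bonds that change at them are C4-C1 and O8-C5, which form, and C4-N6, C1-C5 and N6-O8, which change in bond order, N6-O8 only in its computed order. Signs aside, the labelled atoms bear 0.13 e less charge at the transition state than at the reactant end of the path. In every 100 of the 7,221 steps computed alike whose labelled atoms bear over 0.10 e less charge, signs aside, at the transition state, acetonitrile in the conductor-like model lowers the barrier in 31, raises it in 32 and leaves it about the same in 37: this step belongs to the 31 with the lower barrier; in SMD acetonitrile lowers this step's barrier.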